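`CO[CH2:2][C:1]1([N+:8](=[O:6])[O-:3])CCCCCC1`

Study notes, so I can reread this without the structures in front of me.

C1 is a carbon of a seven-membered ring, and it carries no hydrogen: its four bonds go to two ring carbons, to N8 of the nitro group, and to C2. C2 is the neighbouring methylene outside the ring. It carries a methoxy group and two hydrogens, one of them H2. On the nitro group, N8 has a formal positive charge, O6 is drawn double-bonded and O3 carries the formal negative charge.

The step as drawn: `CO[CH2:2][C:1]1([N+:8](=[O:6])[O-:3])CCCCCC1>>CO[CH:2]=[C:1]1CCCCCC1.[N:8](=[O:6])[OH:3]`

Reading across the arrow, one bond forms and two break. H2-O3 forms, H2-C2 breaks and C1-N8 breaks. C2-C1 rises to a double bond. The seven-membered ring stays intact and the methoxy group stays on C2, while N8, O3, O6 and H2 leave as `O=NO`.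

The step drawn here, read from left to right, is a five-centre loss of nitrous acid from a nitroalkane.

The saddle point and the minima on both sides were optimised at B3LYP-D3(BJ)/def2-SVP in gas phase, and every other level here is a single point on those geometries.

Open questions: how high is the barrier for this step, how much does that number differ from one level to the next, and what does the energy between the two sides come to at each level?

Convention for these notes: energies are given in electronic energy at B3LYP-D3(BJ)/def2-SVP in the gas phase and a barrier is counted from the reactant at its lowest located minimum, unless something else is named.

For the geometry's own level, the calculation finds a barrier that comes to 42.7 kcal/mol above the reactant at its lowest located minimum, in electronic energy at B3LYP-D3(BJ)/def2-SVP in the gas phase. With the dispersion term switched off and the basis set kept, single points on those geometries have a barrier that comes to 42.3 kcal/mol above the reactant at its lowest located minimum, in electronic energy at B3LYP/def2-SVP//B3LYP-D3(BJ)/def2-SVP in the gas phase. Then the dispersion term is back on and the basis set is swapped, which brings a barrier that comes to 40.6 kcal/mol above the reactant at its lowest located minimum, in electronic energy at B3LYP-D3(BJ)/def2-TZVP//B3LYP-D3(BJ)/def2-SVP in the gas phase. Last comes another functional on the original basis set, with a barrier that comes to 48.5 kcal/mol above the reactant at its lowest located minimum, in electronic energy at ωB97X-D/def2-SVP//B3LYP-D3(BJ)/def2-SVP in the gas phase.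

Now the two sides of the step as separate molecules. For the geometry's own level, the calculation has a reaction energy of 23.2 kcal/mol between the separate, relaxed molecules of the two sides, in electronic energy at B3LYP-D3(BJ)/def2-SVP in the gas phase. With the dispersion term switched off, the same comparison comes out as a reaction energy of 16.9 kcal/mol between the separate, relaxed molecules of the two sides, in electronic energy at B3LYP/def2-SVP//B3LYP-D3(BJ)/def2-SVP in the gas phase. The swapped basis set brings a reaction energy of 16.7 kcal/mol between the separate, relaxed molecules of the two sides, in electronic energy at B3LYP-D3(BJ)/def2-TZVP//B3LYP-D3(BJ)/def2-SVP in the gas phase. The other functional brings a reaction energy of 25.6 kcal/mol between the separate, relaxed molecules of the two sides, in electronic energy at ωB97X-D/def2-SVP//B3LYP-D3(BJ)/def2-SVP in the gas phase.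

Back to the barrier, this time as gaps from the geometry's own level, in the same sequence. For the dispersion term, at B3LYP-D3(BJ)/def2-SVP, in electronic energy, the D3(BJ) dispersion term moves the barrier, counted from the reactant at its lowest located minimum, by 0.4 kcal/mol: the two values count as about the same. On the basis set, going from B3LYP-D3(BJ)/def2-SVP to B3LYP-D3(BJ)/def2-TZVP//B3LYP-D3(BJ)/def2-SVP, in electronic energy in the gas phase, lowers the barrier, counted from the reactant at its lowest located minimum, by 2.1 kcal/mol. And for the other functional, going from B3LYP-D3(BJ)/def2-SVP to ωB97X-D/def2-SVP//B3LYP-D3(BJ)/def2-SVP, in electronic energy in the gas phase, raises the barrier, counted from the reactant at its lowest located minimum, by 5.8 kcal/mol.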